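`O=[C:6]1[O:4][CH2:8][C@@H:2]1c1ccoc1`

The question is which bonds change as the drawn beta-lactone comes apart into two molecules, and what the calculation finds for the two sides of the step. C2 carries one hydrogen and a furan ring, attached through a carbon one atom removed from the furan oxygen; C6 is the carbonyl carbon of the lactone; O4 is the oxygen of the lactone's ester group that stands in its ring; C8 is a methylene carbon with two hydrogens: `O=[C:6]1[O:4][CH2:8][C@@H:2]1c1ccoc1>>O=[C:6]=[CH:2]c1ccoc1.[O:4]=[CH2:8]`. The step drawn here, read from left to right, is a [2+2] cycloreversion of a beta-lactone to a ketene and a carbonyl compound. The left side holds one molecule, `O=[C:6]1[O:4][CH2:8][C@@H:2]1c1ccoc1`, whose lactone ring has four atoms. The right side holds two molecules: the ketene `O=[C:6]=[CH:2]c1ccoc1`, which contains C2 and C6 with the furan ring on C2, and formaldehyde `[CH2:8]=[O:4]`, the carbonyl compound of this step, which contains O4 and C8. Two bonds break, C2-C8 and O4-C6. No new bond joins a pair of atoms that was unbonded on the left. C2-C6 rises to a double bond, and C6 ends up doubly bonded to C2 and to its carbonyl oxygen. C2 is a stereocentre on the left and is none on the right. C8-O4 rises to a double bond, which is the carbonyl group of formaldehyde. In this class one molecule becomes two; a single level serves throughout, B3LYP-D3(BJ)/def2-SVP in the gas phase, for geometries and harmonic frequencies too; the two reaction energies told here are taken between the separate, relaxed molecules of the two sides, as the product side's energy less the reactant side's. The correction of this step is -5.8 kcal/mol: its reaction energy is 34.5 kcal/mol in electronic energy and 28.7 kcal/mol with zero-point energy. Every vibration keeps some energy even at absolute zero, its zero-point energy; where one molecule splits, some of its vibrations turn into translation and rotation of the two parts, which takes from the product side's zero-point energy. Across all classes, over 8,144 computed steps in which one molecule becomes two (none larger than 24 non-hydrogen atoms), the median of the corrections is -3.8 kcal/mol and four in five fall between -5.0 kcal/mol and -2.4 kcal/mol; for any such step of a class not counted here: take 3.8 kcal/mol off its electronic reaction energy; margin 1.4 kcal/mol. In this one class 167 steps are counted: median correction -5.1 kcal/mol, four fifths of them between -5.8 kcal/mol and -4.6 kcal/mol; the step told here stands at the lower end of that range. With the class known, take 5.1 kcal/mol off a further step's electronic reaction energy to get the one with zero-point energy, with a margin of 0.7 kcal/mol, as far as that range reaches from the median; such a margin covers the correction alone and says nothing of how accurate either reaction energy is. On this step, by the count of molecules alone, 34.5 kcal/mol less 3.8 kcal/mol gives 30.7 kcal/mol, 2.0 kcal/mol from the computed 28.7 kcal/mol: outside the count's margin of 1.4 kcal/mol. With the class's median instead, 34.5 kcal/mol less 5.1 kcal/mol makes 29.4 kcal/mol, 0.7 kcal/mol away from the computed 28.7 kcal/mol, inside the class's margin of 0.7 kcal/mol; the nearer estimate is the class's.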